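The question: in the step `Cc1ccc(C[CH:1]=[O+:8][BH-:7](C)C)cc1>>Cc1ccc(C[CH2:1][O:8][B:7](C)C)cc1`, how far have the bonds come at the saddle point, and where does that place this step among the others of its class? The bond to be made is H7-C1 and the bond to be broken is B7-H7. In the same step C1-O8 drops to a single bond. The step drawn here, read from left to right, is a hydride shift from boron to carbon in the Lewis adduct of a borane and a carbonyl compound.

The left-hand structure is that adduct. Its borane part is the boron atom B7 with two methyl groups and H7, and its carbonyl part is an aldehyde whose carbon C1 is double-bonded to the oxygen O8. As drawn, O8 carries a formal positive charge and B7 a formal negative charge, and these two charges cancel, leaving the molecule neutral overall. B7 has four neighbours: O8, H7 and the two methyl carbons. C1 has three neighbours: O8, its aldehyde hydrogen and a methylene carbon. That methylene carbon joins C1 to a benzene ring, and the ring carries a methyl group on the carbon opposite the point of attachment. The reacting atoms make up the chain B7-O8-C1, with H7 on the boron end.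

The right-hand structure is the product, an alkoxydimethylborane. The former H7 is now bonded to C1, which has four neighbours: O8, the former H7, the hydrogen it already bore and the methylene carbon. C1 has become a second methylene group, and the side chain on the ring now runs methylene, methylene, oxygen, boron. B7 has three neighbours, O8 and the two methyl carbons, and neither O8 nor B7 carries a formal charge. B7-O8 is drawn as a single bond on both sides.

The groups around the reacting atoms stay as they are. The two methyl groups remain on B7, and the methylene carbon remains on C1 with the ring beyond it. No bond to any of these groups is made or broken, and no bond inside the ring changes. Reactant and product hold the same atoms, and H7 travels within the one molecule from B7 to C1.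

At B3LYP-D3(BJ)/def2-SVP in the gas phase: electronic energies, counted from the minimum at the reactant end of the path; a bond's progress is the share made of its change in Wiberg bond order between the path's two ends. 11.1 kcal/mol is the barrier, -48.1 kcal/mol the reaction energy. At the saddle point H7-C1 measures 1.93 Å (bond order 0.10) and B7-H7 measures 1.25 Å (bond order 0.80). There the two forming and breaking bonds have come 12% of their way on the mean; in its class, 85 steps computed alike, the median is 10% and eight of ten lie between 4% and 14%: this step lies inside that span. Of these steps the half with a reaction energy of -37.5 kcal/mol or under has its saddle points at a median of 12%, the other half at 10%: 2 points apart, the more downhill half the further along, but step by step the tie is weak (a correlation of -0.16 between reaction energy and progress; short of -0.50): in this class the two halves do not part clearly; this step is of the more downhill half. Three classes computed alike, in the order of their median reaction energies, each with that median and with the median of how far the bonds have come at its saddle points: this step's class, 85 steps: -37.5 kcal/mol, 10%; a four-centre beta-elimination of a 2-substituted ethylsilane, 33 steps: -6.3 kcal/mol, 54%; a loss of carbon monoxide from a pyrrole-2,3-dione to an imidoylketene, 128 steps: +37.8 kcal/mol, 74%. A next step of this step's class has 6 points to allow for around the class's median: eight of ten or more of its steps keep within that. At the more reliable ωB97M-V/def2-TZVP the median reaction energy for the loss of carbon monoxide from a pyrrole-2,3-dione to an imidoylketene would be about +29 kcal/mol in place of +37.8 kcal/mol.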